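Which groups sit on or next to the reacting atoms can be read off the reaction as drawn: `COC(OC)/[N:9]=[C:2](\C)[N-:6][N+:7]#[C:5]C>>COC(OC)[n:9]1[c:5](C)[n:7][n:6][c:2]1C`.

As drawn, from left to right, this step is a ring closure of an N-imidoyl nitrile imine to a 4H-1,2,4-triazole.

What stands on the left? One open chain, running from C5 through N7, N6 and C2 to N9. It carries two formal charges, minus on N6 and plus on N7. C5 bears a methyl group and N7 is bonded to it by a triple bond. C2, next to N9, bears a second methyl group and is double-bonded to N9. N9 bears the dimethoxymethyl group, a carbon with two methoxy groups and one hydrogen.

What stands on the right? One neutral molecule with the same atoms, the triazole, whose five-membered ring holds two carbons and three nitrogens. Both formal charges are gone.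

Which bond is new? C5-N9 forms, and it joins the two ends of the chain, which have N7, N6 and C2 between them. The drawing shows no bond broken outright.

Which bonds differ in their drawn order? With the ring written in alternating single and double bonds, C2-N9 drops to a single bond and N6-C2 rises to a double bond. C5-N7, triple on the left, is a double bond on the right.

Each reaction energy is the difference between the reactant and the product, each at its lowest located minimum: what the product side has, less what the reactant side has; the class is one in which one molecule becomes another; energies, geometries and harmonic frequencies alike come from B3LYP-D3(BJ)/def2-SVP, gas phase. This step's reaction energy: -54.1 kcal/mol in electronic energy, -51.4 kcal/mol with zero-point energy; the correction is +2.7 kcal/mol. Zero-point energy is what vibrations hold even at absolute zero; as many molecules leave as entered, and what changes is how stiff the vibrations are. Over 14,077 computed steps of every class in which one molecule becomes another (up to 26 non-hydrogen atoms), the correction has a median of 0.0 kcal/mol, and four in five lie between -0.9 kcal/mol and +1.8 kcal/mol; so a step of no known class is estimated by its electronic reaction energy unchanged, with 1.8 kcal/mol as the margin. Within the class, over 33 counted steps, the correction has its median at +2.3 kcal/mol; +2.1 kcal/mol to +2.9 kcal/mol holds four of five; the step told here stands inside that range. To estimate the reaction energy with zero-point energy of a further step of this class, add 2.3 kcal/mol to its electronic reaction energy and allow 0.6 kcal/mol (how far that range reaches from its median); what the margin covers is the correction's spread, not the error of a reaction energy. On this step the coarser rule adds nothing: -54.1 kcal/mol against -51.4 kcal/mol computed, 2.7 kcal/mol apart, outside the coarser rule's margin of 1.8 kcal/mol. The class's rule yields -54.1 kcal/mol plus 2.3 kcal/mol, that is -51.8 kcal/mol, and leaves 0.4 kcal/mol to the computed -51.4 kcal/mol: inside the class's margin of 0.6 kcal/mol; on this step the class's rule is the closer of the two.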